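`N#CC[C:5]#[N+:1][S-:4].CC(=O)O[CH:2]=[C:3](C)C>>CC(=O)O[C@@H:2]1[S:4][N:1]=[C:5](CC#N)[C:3]1(C)C`

`N#CC[C:5]#[N+:1][S-:4].C[C:3](C)=[CH:2]C=O>>C[C:3]1(C)[C:5](CC#N)=[N:1][S:4][C@H:2]1C=O`

Taken from left to right as drawn, the one reaction is a 1,3-dipolar cycloaddition of a nitrile sulfide to an alkene and so is the other.

One group separates the two drawings: the acetoxy member has an acetoxy group on C2 of the alkene, and the formyl member has a formyl group there. The acetoxy group is tied to C2 through its oxygen, the formyl group through its carbon. Each left-hand side holds two molecules. One is the nitrile sulfide, the same in both members, a chain of C5, N1 and S4 with a cyanomethyl group on C5. The other is the alkene, with a double bond C3-C2, two methyl groups on C3, and a hydrogen and the varied group on C2. Each right-hand side holds one molecule, a five-membered ring with one sulfur, one nitrogen and three carbons. Two new bonds make that ring: C5-C3 forms and S4-C2 forms. C5-N1 is triple on the left and double on the right, and C3-C2 drops to a single bond. No atom leaves, and no link between two atoms is gone altogether. The varied group sits directly on an atom whose bonds change: on the alkene carbon C2 at the left, and on the ring carbon C2, bonded to S4, at the right.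

Both reaction energies are defined alike: the difference between the separate, relaxed molecules of the two sides, with the left-hand side subtracted; reaction energies are ranked with their signs, the more negative being the lower, and not ranked at 1.0 kcal/mol or less apart; only the level changes; the reaction energies stay electronic and in the gas phase; the structures of reactants and products were optimised once, at B3LYP-D3(BJ)/def2-SVP, and both levels use them.

For the reaction energy at B3LYP/def2-SVP the calculation returns -36.9 kcal/mol for the acetoxy member and -31.9 kcal/mol for the formyl member: the acetoxy member is lower in reaction energy by 5.0 kcal/mol.

The reaction energies at B3LYP-D3(BJ)/def2-SVP are -49.1 kcal/mol (the acetoxy member) and -44.2 kcal/mol (the formyl member), so that the acetoxy member lies 4.9 kcal/mol lower.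

The difference, the formyl member's reaction energy less the acetoxy member's, is itself a reaction energy: that of a formal exchange, the formyl member's reaction run forwards and the acetoxy member's run backwards.

The shifts from B3LYP/def2-SVP to B3LYP-D3(BJ)/def2-SVP are -12.2 kcal/mol (the acetoxy member) and -12.3 kcal/mol (the formyl member); the difference reads +5.0 kcal/mol at B3LYP/def2-SVP and +4.9 kcal/mol at B3LYP-D3(BJ)/def2-SVP and so changes by 0.1 kcal/mol.

The count for this class covers 1,131 pairs built from 621 reactions: the median sizes are 10.1 kcal/mol for the shift of a reaction energy and 0.9 kcal/mol for the change of a difference; in eight pairs out of ten the change stays at 1.9 kcal/mol or less; 879 pairs can be ranked at B3LYP/def2-SVP, and at B3LYP-D3(BJ)/def2-SVP the ranking is unchanged in 792, reversed in 6 and lost, as too close, in 81; this pair is part of that count.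

If a further pair from the class is to be judged, no correction is applied: the difference at B3LYP/def2-SVP is taken over at B3LYP-D3(BJ)/def2-SVP, and eight times out of ten that misses by 1.9 kcal/mol or less; the ranking is kept in 792 of 879 ranked pairs; the 0.9 kcal/mol of a difference compares with 10.1 kcal/mol for a reaction energy on its own: at least double; agreement between the two settings is counted; the accuracy of either level is a separate matter.

For this pair the rule is off by 0.1 kcal/mol, a miss within the 1.9 kcal/mol that covers eight pairs in ten; the acetoxy member stays the lower member, at B3LYP/def2-SVP and at B3LYP-D3(BJ)/def2-SVP.

How often such an estimate holds was counted on some computed cases of the class; for further cases it may hold less often.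

The reaction energies are better taken from ωB97M-V/def2-TZVP, which on the same geometries gives -58.9 kcal/mol for the acetoxy member and -54.2 kcal/mol for the formyl member.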